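`C[SiH:3](C)[C:2](c1ccc(C(F)(F)F)cc1)=[O:4]`

Bonds to track: Si3-O4 and Si3-C2, on `C[SiH:3](C)[C:2](c1ccc(C(F)(F)F)cc1)=[O:4]>>C[SiH:3](C)[O:4][C:2]c1ccc(C(F)(F)F)cc1`. As drawn, from left to right, this step is a 1,2-shift of silicon from carbon to oxygen in an acylsilane. Si3-O4 is the new bond and Si3-C2 breaks, with Si3 passing from C2 to O4, the atom next to C2 in the carbonyl group. C2-O4 drops to a single bond. One molecule on each side, with the same atoms, and each side is neutral, with formal charges on neither. Starting with the reactant: C2 is the carbonyl carbon, with three neighbours, namely Si3, O4 and a carbon of the benzene ring. O4 is terminal, bonded to C2 alone. Si3 has four neighbours: C2, two methyl groups and one hydrogen. The six-membered ring carries a trifluoromethyl group para to the ring carbon bonded to C2. Now the product: O4 is a bridging oxygen with two neighbours, Si3 and C2. Among the four neighbours of Si3, O4 stands where C2 stood. C2 is drawn with two bonds, one to O4 and one to the ring carbon, and it carries no hydrogen. That makes C2 a neutral divalent carbon, a carbene carbon with an oxygen on one side and the aryl ring on the other. A solvent model enters by single points alone, on the geometries optimised in the gas phase; each barrier stands above the reactant at its lowest located minimum; barriers are told in electronic energy, at B3LYP-D3(BJ)/def2-SVP. For this step a barrier of 36.6 kcal/mol in the gas phase stands beside one of 37.3 kcal/mol in a conductor-like polarizable continuum model of toluene; that makes a shift of +0.7 kcal/mol. Taking the 105 counted steps of the class together, this change of medium moves the barrier by +0.5 kcal/mol in the median; +0.1 kcal/mol to +0.9 kcal/mol covers eight of ten steps; this step belongs to those counted and lies within that span. Turning to a further step of this class, add 0.5 kcal/mol to its barrier in the gas phase to estimate the one in the conductor-like model of toluene, the margin being 0.4 kcal/mol, the farthest that the span runs from its median; the margin takes up the spread of the shift: how near a continuum model comes to a real solvent is another matter; the margin of this class is larger than half of its median shift (0.4 kcal/mol against 0.5 kcal/mol): in eight of ten counted steps the barrier shifts the same way, by +0.1 kcal/mol at one end and +0.9 kcal/mol at the other. On the present step 36.6 kcal/mol plus 0.5 kcal/mol comes out at 37.1 kcal/mol; computed in the conductor-like model of toluene, the barrier is 37.3 kcal/mol, a distance of 0.2 kcal/mol, inside the margin; the barrier in the gas phase, left as it is, lies 0.7 kcal/mol from the value computed in the conductor-like model of toluene.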